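Start at the reactant end of the path, with the open-chain cation on the left of `C[C+]([CH:9]=[CH2:5])/[CH:7]=[CH:1]/Cl>>CC1=[CH:7][C@@H:1](Cl)[CH2:5][CH+:9]1`. The central carbon of the chain carries the methyl group and the formal positive charge, and it has two arms. One arm is the double bond between C9 and C5, with C5 as a methylene end. The other arm is the double bond between C7 and C1, and C1 carries the chlorine. C7 and C9 each carry one hydrogen. Read along the chain, the five carbons run C5, C9, the central carbon, C7, C1, so the two outer carbons are C5 and C1.

The right-hand side shows `CC1=[CH:7][C@@H:1](Cl)[CH2:5][CH+:9]1`, drawn as a five-membered carbon ring. C5 is joined to C1 there, so a ring closes. C5-C1 forms. C5-C9 drops to a single bond. C7-C1 drops to a single bond as well. In the ring the methyl-bearing carbon has a double bond to C7, the positive charge stands on C9, and C1 carries the chlorine and one hydrogen. The chlorine stays on C1 on both sides, and the methyl group stays on the central carbon.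

As drawn, from left to right, this step is a 4 pi electrocyclic ring closure of a pentadienyl cation.

For what comes next, energies are given in electronic energy at B3LYP-D3(BJ)/def2-SVP in the gas phase, unless something else is named, and a barrier is counted from the minimum at the reactant end of the path. Where bonds are graded, the bond orders are of Wiberg's kind, in the IAO basis. Along the path the bonds change in one stage.

Take C5 and C1, the outer carbons of the chain, and read the distance between them. At 3% of the stretch of the path in which the bonds change the electronic energy at B3LYP-D3(BJ)/def2-SVP in the gas phase is 4.4 kcal/mol above the minimum at the reactant end of the path, with C5-C1 at 2.67 Å (bond order 0.10).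

Where does the transition state lie? The transition state lies at 55% of the stretch of the path in which the bonds change. Is it early, central or late by the state of its bonds? Judged by how far the bond change has come at the transition state, 41% (under 40% early, over 60% late), the transition state is central; the per cent of the stretch says where it lies on the way, which is another measure.

How high is the barrier? The calculation gives a barrier of 11.6 kcal/mol in electronic energy above the minimum at the reactant end of the path at B3LYP-D3(BJ)/def2-SVP in the gas phase. Right beside it stands a barrier of 9.5 kcal/mol in electronic energy above the minimum at the reactant end of the path at ωB97M-V/def2-TZVP//B3LYP-D3(BJ)/def2-SVP in the gas phase.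

Back to the pair C5 and C1. How far has C5-C1 come at the top of the climb? At 55% of the stretch of the path in which the bonds change the electronic energy at B3LYP-D3(BJ)/def2-SVP in the gas phase is 11.6 kcal/mol above the minimum at the reactant end of the path, with C5-C1 at 2.10 Å (bond order 0.43).

At 55% of that stretch the path is not yet at its end: the energy there lies 17.3 kcal/mol above the minimum at the product end of the path. The step as drawn has a reaction energy in electronic energy between the minima at the two ends of the path at B3LYP-D3(BJ)/def2-SVP in the gas phase that comes to -5.7 kcal/mol.

At what place on the path does C5-C1 stand half changed? C5-C1 is half changed at 61% of the stretch of the path in which the bonds change.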